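Start with the groups on the drawing, `C[C:2]1=[CH:12][CH2:10][CH2:6][CH:8]=[C:5]1F.C[C:13]#[C:9]C>>C[c:2]1[cH:12][cH:10][cH:6][cH:8][c:5]1F.C/[CH:13]=[CH:9]\C`: the methyl group stands on C2, the fluorine stands on C5, and the reacting ring carbons C10 and C6 are neighbouring methylene carbons, each bearing two hydrogens.

As drawn, from left to right, this step is a transfer of two hydrogens from a cyclohexadiene to an alkyne, drawn as one step.

The six-membered ring of the cyclohexadiene has its double bonds at C2-C12 and C8-C5, joined through C2-C5. C12 links C2 to C10, and C8 links C5 to C6, so each substituent stands two ring bonds away from the nearest reacting carbon. In the alkyne, C13 and C9 share the triple bond, and each carries one methyl group. Two bonds break, H10-C10 and C6-H6. Two bonds form, H10-C13 and H6-C9, so one hydrogen goes to each alkyne carbon. C13-C9 becomes a double bond. In the ring, C10-C6, C10-C12 and C6-C8 gain double-bond character, and C2-C12 and C8-C5, drawn double in the reactant, become bonds of the new benzene ring, where C10 and C6 each bear one hydrogen. The other new unit is a cis alkene: C13 and C9 each bear one hydrogen and one methyl group, with the two methyl groups on the same side.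

The two barriers are taken from the separated molecules; one level serves throughout, B3LYP-D3(BJ)/def2-SVP, for geometries and harmonic frequencies too; free energies are for ideal gases at 1 atm each, 298.15 K; in this class two molecules meet at the saddle point. From electronic to Gibbs free energy a barrier adds three changes: zero-point energy, thermal enthalpy, and entropy times minus the temperature. This step's correction, +8.8 kcal/mol, is the barrier in free energy, 35.2 kcal/mol, less the electronic barrier, 26.4 kcal/mol. The entropy term alone comes to +12.2 kcal/mol: at the saddle point two molecules move as one unit, and free motion has turned into vibration. 46 steps counted for the class: a median correction of +7.6 kcal/mol, four in five between +7.1 kcal/mol and +9.1 kcal/mol; this step's correction lies inside that range. A margin of 1.5 kcal/mol around the electronic barrier plus 7.6 kcal/mol took in at least four in five of these steps: keep it for a further step. For this step the sum is 34.0 kcal/mol, the computed barrier 35.2 kcal/mol: a gap of 1.2 kcal/mol, inside the margin. On the same geometries the more reliable ωB97M-V/def2-TZVP gives this step an electronic barrier of 37.3 kcal/mol.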